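Which bonds change in the step `C[C@@:9]1(c2ccc(C(F)(F)F)cc2)[CH:3]=[CH:8][CH2:2][S:6]1(=O)=O>>C/[C:9](c1ccc(C(F)(F)F)cc1)=[CH:3]\[CH:8]=[CH2:2].O=[S:6]=O`, and how high is its barrier?

Two bonds have to break, C9-S6 and C2-S6, and no bond has to form between atoms that stand apart in the reactant. Three bonds of the carbon chain change order: C9-C3 rises to a double bond, C8-C2 rises to a double bond, and C3-C8 drops to a single bond. The reactant `C[C@@:9]1(c2ccc(C(F)(F)F)cc2)[CH:3]=[CH:8][CH2:2][S:6]1(=O)=O` is a ring of five atoms, running S6, C9, C3, C8, C2 and back to S6, with its one carbon-carbon double bond between C3 and C8. S6 carries two oxygens by double bonds and two ring carbons by single bonds. The two carbons on sulfur differ as drawn: C9 bears a methyl group and a phenyl ring with the trifluoromethyl group para to C9, and no hydrogen, whereas C2 is a methylene carbon with two hydrogens. C9 is a stereocentre in the reactant. Both bonds that break end at S6, so the sulfur leaves with its two oxygens as one unit, sulfur dioxide, `O=[S:6]=O`. What remains is a chain of four carbons, C9, C3, C8, C2, with a double bond at each end: this is the diene `[CH2:2]=[CH:8]/[CH:3]=[C:9](\C)c1ccc(C(F)(F)F)cc1`, with a methylene end at C2 and the methyl group and phenyl ring on C9, which is a stereocentre no more. The electrons can be booked round the ring: the pair from S6 to C2 becomes the pi pair between C8 and C2, the pi pair between C3 and C8 shifts to C3 and C9, and the pair from S6 to C9 stays on S6 as a lone pair. All of these changes belong to one step, with one saddle point between the ring and the two products.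

Energies are electronic, at B3LYP-D3(BJ)/def2-SVP; the barrier is counted from the minimum at the reactant end of the path; each number in a solvent rests on single points at the gas-phase geometries and is set against the gas phase; 0.5 kcal/mol or less counts as about the same. For this step the calculation finds a barrier of 18.0 kcal/mol in the gas phase. With the conductor-like model, acetonitrile raises the barrier by 1.2 kcal/mol; toluene raises it by 0.7 kcal/mol. With SMD, acetonitrile raises the barrier by 1.0 kcal/mol; toluene raises it by 0.4 kcal/mol: the second counts as about the same as in the gas phase. For each solvent the two continuum models, the conductor-like one and SMD, give barriers within 0.5 kcal/mol of each other. By charge is meant the IAO charge. The labelled atoms are the carbons C9, C3, C8 and C2 and the sulfur S6 of the ring as drawn; at them C9-S6 and C2-S6 break, C9-C3 and C8-C2 rise to double bonds, and C3-C8 drops to a single bond. At the transition state the labelled atoms bear 0.60 e less charge, signs aside, than at the reactant end of the path. In every 100 steps computed alike whose labelled atoms bear over 0.10 e less charge, signs aside, at the transition state, acetonitrile in the conductor-like model lowers the barrier in 31, raises it in 33 and leaves it about the same in 36: this step belongs to the 33 with the higher barrier; in SMD acetonitrile raises this step's barrier. B3LYP-D3(BJ)/def2-SVP puts this step's gas-phase barrier too low: on the same geometries ωB97M-V/def2-TZVP gives 32.5 kcal/mol.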